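The bonds to look for in `[CH:3]#[N+:1][S-:9].Cc1cccc(/[CH:4]=[N:8]/C)c1>>Cc1cccc([C@@H:4]2[S:9][N:1]=[CH:3][N:8]2C)c1` are C3-N8 and S9-C4. The step drawn here, read from left to right, is a 1,3-dipolar cycloaddition of a nitrile sulfide to an imine. The left side holds two molecules. The nitrile sulfide is a chain of three heavy atoms: C3, which carries one hydrogen, is triple-bonded to N1, and N1 is bonded to S9, with a formal plus charge on N1 and a formal minus charge on S9. The imine has a double bond between C4 and N8. C4 carries one hydrogen and a benzene ring, and that ring has a methyl group meta to C4. N8 carries a methyl group. On the right side stands one molecule, a five-membered ring of C4, S9, N1, C3 and N8, with no formal charges. C3-N8 forms at the carbon end of the nitrile sulfide, and S9-C4 closes the ring at its sulfur end. No bond is lost outright: N8-C4 drops to a single bond, and C3-N1, triple on the left, is drawn double on the right. C4 now bears four different groups, namely hydrogen, the benzene ring, S9 and N8, and is drawn with a defined configuration. By reaction energy is meant the difference between the separate, relaxed molecules of the two sides; only the level of the energy changes: the geometries are those of B3LYP-D3(BJ)/def2-SVP; electronic energies in the gas phase are used throughout. This step's reaction energy reads -42.4 kcal/mol at B3LYP-D3(BJ)/def2-SVP and -48.2 kcal/mol at ωB97M-V/def2-TZVP: the reaction energy shifts by -5.8 kcal/mol. In this class, with 69 steps counted, the median shift is -5.4 kcal/mol, with eight of ten between -6.8 kcal/mol and -4.4 kcal/mol; among those counted, this step lies inside that span. For a further step in this class, take 5.4 kcal/mol off its reaction energy at B3LYP-D3(BJ)/def2-SVP to estimate the one at ωB97M-V/def2-TZVP, with a margin of 1.4 kcal/mol (how far the span above reaches from its median); that margin is on the change of level alone. For this step the rule yields -42.4 kcal/mol less 5.4 kcal/mol, that is -47.8 kcal/mol; the calculation at ωB97M-V/def2-TZVP has -48.2 kcal/mol, a gap of 0.4 kcal/mol, inside the margin.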